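Notes to self on `C=C/C=C/[c:4]1o[cH:8][cH:2][cH:1]1.N#C/[CH:6]=[CH:3]/Cl>>C=C/C=C/[C@:4]12O[C@H:8]([CH:2]=[CH:1]1)[C@H:6](C#N)[C@H:3]2Cl`. Start with what sits where. In `C=C/C=C/[c:4]1o[cH:8][cH:2][cH:1]1` the furan carbon C4 carries the butadienyl chain, while C8, C2 and C1 each carry a hydrogen; the ring oxygen joins C4 and C8. In `N#C/[CH:6]=[CH:3]/Cl` the cyano group is on C6 and the chlorine on C3. C4-C3 forms and C8-C6 forms, so the oxygen ends up as a one-atom bridge. C4-C1 drops to a single bond, C2-C8 drops to a single bond, C3-C6 drops to a single bond, and C1-C2 rises to a double bond. The reacting atoms make a ring of six at the transition state, and the approach is endo.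

Before any number, the expectation from the structures alone. The forecaster reasoned that furan would be a reluctant diene, since its cyclic stabilisation would have to be given up. It reasoned that the chain on C4 should push up the diene's highest occupied orbital, and that cyano and chlorine should make the partner a normal-demand dienophile. The forecaster expected the endo route to sit toward the easy end of the usual range for furan cycloadditions. For the reaction energy the forecaster expected that the two new sigma bonds would only just outweigh what the furan gives up.

Convention for what comes next: energies are given in electronic energy at ωB97M-V/def2-TZVP//B3LYP-D3(BJ)/def2-SVP in the gas phase, unless something else is named, and a barrier is counted from the separated molecules. For this saddle point the calculation finds a 22.0 kcal/mol barrier in electronic energy above the separated molecules at ωB97M-V/def2-TZVP//B3LYP-D3(BJ)/def2-SVP in the gas phase. On the height of the climb, the blind forecast of 19.0 kcal/mol for the barrier in electronic energy above the separated molecules at ωB97M-V/def2-TZVP//B3LYP-D3(BJ)/def2-SVP in the gas phase lies 3.0 kcal/mol under the calculated value. The product side comes out with a reaction energy of -10.5 kcal/mol in electronic energy between the separate, relaxed molecules of the two sides at ωB97M-V/def2-TZVP//B3LYP-D3(BJ)/def2-SVP in the gas phase. The blind forecast of -14.0 kcal/mol for the reaction energy in electronic energy between the separate, relaxed molecules of the two sides at ωB97M-V/def2-TZVP//B3LYP-D3(BJ)/def2-SVP in the gas phase lies 3.5 kcal/mol under the calculated value.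

Now the starting point of the count. With the other zero, the same saddle point has a 27.0 kcal/mol barrier in electronic energy above the complex of the two partners at ωB97M-V/def2-TZVP//B3LYP-D3(BJ)/def2-SVP in the gas phase. At the geometry's own level, counted from the complex of the two partners the barrier in electronic energy at B3LYP-D3(BJ)/def2-SVP in the gas phase is 6.3 kcal/mol higher than counted from the separated molecules. The depth of the complex is no sharp number here: in a double-zeta basis close partners borrow each other's basis functions, and that lowers both the complex and the transition state by a few kcal/mol against the separated molecules.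

Last, the level of theory: on the geometries optimised at B3LYP-D3(BJ)/def2-SVP, the saddle point's and those of the minima on both sides, the barrier in electronic energy above the separated molecules in the gas phase comes to 21.2 kcal/mol at B3LYP-D3(BJ)/def2-SVP, 30.3 kcal/mol at B3LYP/6-31G(d), 24.7 kcal/mol at B3LYP-D3(BJ)/def2-TZVP, 19.7 kcal/mol at M06-2X/6-31G(d) and 22.0 kcal/mol at ωB97M-V/def2-TZVP. Shifts worth keeping apart: in electronic energy in the gas phase, the change from B3LYP-D3(BJ)/def2-SVP to B3LYP/6-31G(d)//B3LYP-D3(BJ)/def2-SVP raises the barrier, counted from the separated molecules, by 9.0 kcal/mol. With the triple-zeta basis, in electronic energy in the gas phase, the change from B3LYP-D3(BJ)/def2-SVP to B3LYP-D3(BJ)/def2-TZVP//B3LYP-D3(BJ)/def2-SVP raises the barrier, counted from the separated molecules, by 3.5 kcal/mol. Finally, in electronic energy in the gas phase, the change from B3LYP-D3(BJ)/def2-SVP to M06-2X/6-31G(d)//B3LYP-D3(BJ)/def2-SVP lowers the barrier, counted from the separated molecules, by 1.5 kcal/mol.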